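Start with what hangs on the reacting carbons. In the diene `[CH2:5]=[CH:3][C:9](=[CH2:8])C(F)(F)F` the trifluoromethyl group sits on C9, an inner carbon, and both ends, C5 and C8, are plain methylene groups. In the alkene `[CH2:1]=[C:4](C)[N+](=O)[O-]` C4 carries both a methyl and a nitro group, and C1 is a bare methylene end. The bonds C5-C4 and C8-C1 form, and a six-membered carbon ring is the result, `C[C@:4]1([N+](=O)[O-])[CH2:5][CH:3]=[C:9](C(F)(F)F)[CH2:8][CH2:1]1`, with C4 as a carbon bearing four carbon or nitrogen neighbours. The path treated is the exo one.

The forecaster reasoned that the trifluoromethyl group would pull electrons out of the diene and that the nitro group would do likewise in the alkene. It reasoned that two such partners should interact weakly, so the climb was expected to exceed that of a well-paired couple. The forecaster thought that uneven bond making would give some relief. For the reaction energy, the forecaster argued that trading two pi bonds for two sigma bonds should release a great deal of energy, and that the fully substituted C4 would take some of it back.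

A convention comes before any energy: barriers are counted from the separated molecules; unless something else is named they are given in electronic energy, in the gas phase, at ωB97M-V/def2-TZVP//B3LYP-D3(BJ)/def2-SVP. On that footing the calculation finds a barrier of 16.1 kcal/mol in electronic energy above the separated molecules at ωB97M-V/def2-TZVP//B3LYP-D3(BJ)/def2-SVP in the gas phase. As to the height of the saddle point, the blind forecast of 24.0 kcal/mol for the barrier in electronic energy above the separated molecules at ωB97M-V/def2-TZVP//B3LYP-D3(BJ)/def2-SVP in the gas phase came out 7.9 kcal/mol too high. The product side shows a -52.6 kcal/mol reaction energy in electronic energy between the separate, relaxed molecules of the two sides at ωB97M-V/def2-TZVP//B3LYP-D3(BJ)/def2-SVP in the gas phase. The blind forecast of -40.0 kcal/mol for the reaction energy in electronic energy between the separate, relaxed molecules of the two sides at ωB97M-V/def2-TZVP//B3LYP-D3(BJ)/def2-SVP in the gas phase came out 12.6 kcal/mol too high.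

Now the same saddle point in other kinds of energy. With the vibrations at rest included, one gets a barrier of 17.8 kcal/mol in electronic energy with zero-point energy above the separated molecules at ωB97M-V/def2-TZVP//B3LYP-D3(BJ)/def2-SVP in the gas phase. The enthalpy of activation is the heat content of the transition state minus that of the starting materials, thermal motion included. Here it comes out as a barrier of 17.1 kcal/mol in enthalpy above the separated molecules at ωB97M-V/def2-TZVP//B3LYP-D3(BJ)/def2-SVP in the gas phase. The free energy is next, with a barrier of 31.1 kcal/mol in free energy (harmonic, 1 atm) above the separated molecules at ωB97M-V/def2-TZVP//B3LYP-D3(BJ)/def2-SVP in the gas phase. Treating the soft vibrations differently yields a barrier of 31.8 kcal/mol in free energy (low modes after Grimme, 1 atm) above the separated molecules at ωB97M-V/def2-TZVP//B3LYP-D3(BJ)/def2-SVP in the gas phase. Changing the standard state as well leaves a barrier of 29.9 kcal/mol in free energy (low modes after Grimme, 1 M) above the separated molecules at ωB97M-V/def2-TZVP//B3LYP-D3(BJ)/def2-SVP in the gas phase.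

The other choice is the starting point. The two molecules can form a complex, and counting from it the climb is a barrier of 21.8 kcal/mol in electronic energy above the complex of the two partners at ωB97M-V/def2-TZVP//B3LYP-D3(BJ)/def2-SVP in the gas phase. From that same complex the calculation has a barrier of 24.3 kcal/mol in free energy (low modes after Grimme, 1 atm) above the complex of the two partners at ωB97M-V/def2-TZVP//B3LYP-D3(BJ)/def2-SVP in the gas phase.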